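`c1coc([C:1](c2ccco2)=[CH:7][CH2:2][N:4]=[N+:8]=[N-:5])c1>>c1coc([C:1](c2ccco2)([N:5]=[N+:8]=[N-:4])[CH:7]=[CH2:2])c1`

`N#C[C:1](C#N)=[CH:7][CH2:2][N:4]=[N+:8]=[N-:5]>>N#C[C:1](C#N)([CH:7]=[CH2:2])[N:5]=[N+:8]=[N-:4]`

Each of the two reactions drawn here, read from left to right, is a [3,3]-sigmatropic shift of an allylic azide (Winstein rearrangement).

Both reactions run on the same three-carbon allyl chain, C2, C7 and C1, and the same azide, three nitrogens in a row, N4, N8 and N5. In each starting material the methylene carbon C2 holds the azide through N4, C7 carries one hydrogen and is double-bonded to C1, and N5 is the free end of the azide. The bond changes are shared as well. The new bond N5-C1 forms and N4-C2 breaks, in the same step. C2-C7 rises to a double bond and C7-C1 drops to a single bond. The three nitrogens stay in their row, now tied to carbon at the other end, with N4 free.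

The difference lies in the pair of groups on C1. The 2-furyl member has two 2-furyl rings there, each a five-membered ring with one oxygen, joined to C1 through the ring carbon next to that oxygen. The cyano member has two cyano groups there, each joined to C1 through its carbon. The changed groups therefore sit directly on a reacting atom, the carbon that takes on the new bond to N5. In the product of the 2-furyl member, C1 bears the azide through N5, the two 2-furyl rings and a vinyl group made of C7 and C2. The product of the cyano member is built the same way, with its two cyano groups on C1.

A barrier means, for both members, the height above the reactant at its lowest located minimum; no lower barrier is named where the two lie within 1.0 kcal/mol; each structure is optimised at B3LYP-D3(BJ)/def2-SVP, and the harmonic frequencies are computed on it at the same level; the numbers compared are barriers at B3LYP-D3(BJ)/def2-SVP in the gas phase; the free energies are for 298.15 K, each molecule taken as an ideal gas at 1 atm.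

In electronic energy the calculation gives 27.2 kcal/mol for the 2-furyl member and 32.3 kcal/mol for the cyano member, a gap of 5.1 kcal/mol with the 2-furyl member as the lower.

In free energy the barrier is 26.4 kcal/mol for the 2-furyl member and 32.3 kcal/mol for the cyano member; between the two lies a gap of 5.9 kcal/mol, the 2-furyl member being the lower.

Between electronic energy and free energy the two barriers move by -0.8 kcal/mol (the 2-furyl member) and 0.0 kcal/mol (the cyano member); the gap, the cyano member's barrier less the 2-furyl member's, goes from +5.1 kcal/mol to +5.9 kcal/mol: a move of 0.8 kcal/mol.

Across 107 counted pairs of 83 reactions in this class, the sizes of the moves have these medians: 0.1 kcal/mol for a barrier, 0.3 kcal/mol for a gap; for eight of ten gaps the move is 0.6 kcal/mol or less; where the gap is called in electronic energy, in 93 pairs, the order holds in free energy in 88, turns in none and is too close to call in 5; the count takes in this pair too.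

As for a further pair of this class, take the gap in electronic energy as the estimate of the gap in free energy, usually to within 0.6 kcal/mol; a single barrier moves no further here than a gap: 0.1 kcal/mol in the median against 0.3 kcal/mol; what is counted is what the change of the kind of energy does to a pair's gap, not the error of the harmonic treatment.

This pair's gap moves by 0.8 kcal/mol, beyond the allowance of 0.6 kcal/mol; and the order stands: the lower barrier is the 2-furyl member's in electronic energy and in free energy.

How often such an estimate holds was counted on some computed cases of the class; for further cases it may hold less often.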